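For the step `C/[N+:9]([CH2-:2])=[CH:5]/C#N.CO[CH:3]=[CH2:1]>>CO[C@H:3]1[CH2:2][N:9](C)[C@H:5](C#N)[CH2:1]1`, which bonds have to be made and broken, how high is its barrier, does that barrier go with the class of the step, and what is to be allowed for on a next step of that class?

C5-C1 and C2-C3 are the two bonds to be made, and C1-C3 and C5-N9 each drop to a single bond; no atom is lost from either molecule. The step drawn here, read from left to right, is a 1,3-dipolar cycloaddition of an azomethine ylide to an alkene.

The ylide is a chain of three atoms, C2, N9 and C5. C2 is a methylene end with a formal negative charge. N9 carries the formal positive charge and a methyl group. C5 carries one hydrogen and a cyano group, and it is drawn with a double bond to N9. The alkene is methyl vinyl ether. C3 carries one hydrogen and a methoxy group, and C1 is a methylene end with two hydrogens.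

The pairing of the ends is fixed by the product: C5 of the ylide is joined to C1, the unsubstituted end of the alkene, and C2 of the ylide is joined to C3, the end that bears the methoxy group. The transition state of this step is endo.

The product is a single molecule with a new five-membered ring of four carbons and N9. C5 now bears the cyano group and C3 the methoxy group, and the two are separated in the ring by C1. Both are stereocentres, with the configuration as drawn. N9 is a neutral amine nitrogen that keeps its methyl group, and no formal charge remains.

Electronic energies in the gas phase, barriers from the separated molecules; both levels on geometries from B3LYP-D3(BJ)/def2-SVP. The barrier of this step: 11.9 kcal/mol at B3LYP/def2-SVP; 3.8 kcal/mol at B3LYP-D3(BJ)/def2-SVP; the move, -8.1 kcal/mol. Of its class 61 steps are computed alike: for them that move has a median of -9.1 kcal/mol, and eight of ten lie between -10.1 kcal/mol and -7.9 kcal/mol: this step lies inside that span. In eight of ten or more of these steps the class's median, added to the barrier at B3LYP/def2-SVP, gave the barrier at B3LYP-D3(BJ)/def2-SVP to within 1.2 kcal/mol: on a next step of the class computed alike allow for that much. Held against this step: the sum, 2.8 kcal/mol, lies 1.0 kcal/mol from the barrier at B3LYP-D3(BJ)/def2-SVP, 3.8 kcal/mol: inside the allowance.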